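Which bonds have to be made and broken when this molecule reacts from left to right, `COC[C@:5]12[CH:7]=[CH:3][C@H:2]([CH2:4][CH2:8]1)[C:11](C#N)=[C:6]2C#N>>COC[c:5]1[cH:7][cH:3][cH:2][c:11](C#N)[c:6]1C#N.[CH2:4]=[CH2:8]`, and how high is its barrier?

Two bonds have to break, C5-C8 and C2-C4, and the bonds that are made are extra bonding between atoms that are joined already. As drawn, from left to right, this step is a retro-Diels-Alder loss of an alkene from a bicyclooctadiene to an arene.

Let us take the reactant, `COC[C@:5]12[CH:7]=[CH:3][C@H:2]([CH2:4][CH2:8]1)[C:11](C#N)=[C:6]2C#N`, piece by piece. It is a bicyclic compound with two bridgehead carbons, C5 and C2, linked by three bridges of two carbons each. One bridge, C7 and C3, carries a double bond with a hydrogen on each carbon. The second, C6 and C11, also carries a double bond, and each of its carbons bears a cyano group. The third, C8 and C4, is saturated: two methylene groups joined by a single bond. Each pair of bridges makes a six-membered ring, so the skeleton holds three such rings. C5 is a quaternary carbon: it bears a methoxymethyl group and is bonded to C7, C6 and C8. C2 bears one hydrogen and is bonded to C3, C11 and C4.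

Breaking C5-C8 and C2-C4 detaches the saturated bridge. C4 and C8 leave as ethylene, `[CH2:4]=[CH2:8]`, and C4-C8 rises to a double bond. C5-C7, C5-C6, C3-C2 and C2-C11, drawn single in the reactant, gain double-bond character, and C7-C3 and C11-C6 become bonds of the new benzene ring of `COC[c:5]1[cH:7][cH:3][cH:2][c:11](C#N)[c:6]1C#N`. On that ring C5 bears the methoxymethyl group, C6 and C11 bear the cyano groups, and C7, C3 and C2 bear one hydrogen each.

Electronic energies in the gas phase, barriers from the reactant at its lowest located minimum; both levels on geometries from B3LYP-D3(BJ)/def2-SVP. This step's barrier is 29.8 kcal/mol at B3LYP/def2-SVP and 29.3 kcal/mol at B3LYP-D3(BJ)/def2-SVP: it moves by -0.5 kcal/mol. Its class, 112 steps computed alike, has a median of -1.1 kcal/mol for that change, with eight of ten from -1.5 kcal/mol to -0.8 kcal/mol: this step lies over the upper end of that span. In eight of ten or more of these steps the class's median, added to the barrier at B3LYP/def2-SVP, gave the barrier at B3LYP-D3(BJ)/def2-SVP to within 0.4 kcal/mol: on a next step of the class computed alike allow for that much. On this step itself 29.8 kcal/mol with the median added gives 28.7 kcal/mol, 0.6 kcal/mol from the 29.3 kcal/mol at B3LYP-D3(BJ)/def2-SVP: outside that allowance; with nothing added the two barriers lie 0.5 kcal/mol apart; this step is one of the 112 steps counted.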